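The reaction as drawn is `CC[N+:4](=[CH2:5])[O-:9].O=[N+]([O-])[C:8]1=[CH:7]CCC1>>CC[N:4]1[CH2:5][C@:8]2([N+](=O)[O-])CCC[C@@H:7]2[O:9]1`. One partner, `[CH2:5]=[N+:4]([O-:9])CC`, carries an ethyl group on N4, and its methylene end C5 and its oxygen O9 are the two atoms that gain a bond. The other partner, `O=[N+]([O-])[C:8]1=[CH:7]CCC1`, is a ring of five carbon atoms with a double bond between C8 and C7; C8 bears the nitro group and C7 bears a hydrogen. Two bonds form, C5-C8 and O9-C7, and a new ring of five atoms closes onto the old one. C5-N4 drops to a single bond, and so does C8-C7. In the product, `CC[N:4]1[CH2:5][C@:8]2([N+](=O)[O-])CCC[C@@H:7]2[O:9]1`, C8 is shared by both rings and carries the nitro group. The one change is the group on C8: in `FC(F)(F)[C:8]1=[CH:7]CCC1` a trifluoromethyl group stands in that place, and the partner `C=[N+]([O-])CC` stays the same. The varied group sits directly on an atom that gains a bond, and next to C7, which gains one as well.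

From these structures the forecaster reasoned that the nitro group should act as a strong conjugating acceptor on C8. The forecaster expected that group to lower the empty orbital of the alkene sharply and to spread charge developing at C8 onto its own oxygens. The forecaster thought the trifluoromethyl group would withdraw through its sigma bonds alone and would lower that orbital only modestly. The forecaster concluded that the nitro member should have the lower barrier, and it guessed how wide the gap between the two should be.

Unless something else is named, barriers are counted from the separated molecules and given in electronic energy, in the gas phase, at ωB97M-V/def2-TZVP//B3LYP-D3(BJ)/def2-SVP. The blind forecast that the nitro member would have the lower barrier holds: the barrier in electronic energy above the separated molecules at ωB97M-V/def2-TZVP//B3LYP-D3(BJ)/def2-SVP in the gas phase for the nitro member, 7.5 kcal/mol, is lower than that for the trifluoromethyl member, 12.7 kcal/mol. On the width of the gap, the blind forecast of 6.0 kcal/mol for the gap by which the nitro member would lie below the other, both barriers taken in electronic energy above the separated molecules at ωB97M-V/def2-TZVP//B3LYP-D3(BJ)/def2-SVP in the gas phase, came out 0.8 kcal/mol too large, which counts as a hit. Set side by side in the calculation, the barrier in electronic energy above the separated molecules at ωB97M-V/def2-TZVP//B3LYP-D3(BJ)/def2-SVP in the gas phase of the nitro member lies 5.2 kcal/mol below that of the trifluoromethyl member. For comparison, the barrier in electronic energy above the separated molecules at B3LYP-D3(BJ)/def2-SVP in the gas phase for the trifluoromethyl member, 6.2 kcal/mol, is higher than that for the nitro member, 1.7 kcal/mol.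

What does each transition state look like? For the atoms and bonds that come next, charges are IAO charges and bond orders are Wiberg bond orders in the IAO basis, at B3LYP-D3(BJ)/def2-SVP. The varied group stands on C8. The bond to look at next is C5-C8. C5-C8 at the transition state of the nitro member, 2.28 Å, is longer than that bond at the transition state of the trifluoromethyl member, 2.19 Å. At the other carbon of the alkene, O9-C7 at the transition state of the trifluoromethyl member, 2.05 Å, is longer than that bond at the transition state of the nitro member, 1.89 Å.

The charges on the reacting atoms come next, beginning with the alkene carbons. On these two atoms, the charge on C8 at the transition state of the nitro member, -0.04 e, is more positive than that at the transition state of the trifluoromethyl member, -0.12 e, and the charge on C7 at the transition state of the nitro member, 0.00 e, is more positive than that at the transition state of the trifluoromethyl member, -0.04 e. On the atoms of the unchanged partner, the charge on O9 at the transition state of the trifluoromethyl member, -0.43 e, is more negative than that at the transition state of the nitro member, -0.40 e, and the charge on C5 at the transition state of the trifluoromethyl member, -0.18 e, and that at the transition state of the nitro member, -0.17 e, are about the same.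

Turning to the progress of the bonds, O9-C7 and C5-C8 are about equally far along at the transition state of the trifluoromethyl member. As for the position of each transition state along the path, the transition state of the trifluoromethyl member is early, and the transition state of the nitro member is central. At the end of the step, the reaction energy in electronic energy between the separate, relaxed molecules of the two sides at ωB97M-V/def2-TZVP//B3LYP-D3(BJ)/def2-SVP in the gas phase for the trifluoromethyl member, -39.4 kcal/mol, and that for the nitro member, -38.8 kcal/mol, are about the same.

And the C5-C8 distance at the transition state: how does it go with the barrier in this pair?

In this pair the lower barrier in electronic energy above the separated molecules at ωB97M-V/def2-TZVP//B3LYP-D3(BJ)/def2-SVP in the gas phase goes with the longer C5-C8 distance at the transition state.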